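`CC(=O)N[c:6]1o[cH:9][cH:2][cH:5]1.FC[CH:7]=[O:8]`

Study notes on one furan step. Start with the drawing. C6 of the furan ring carries the acetamido group, bonded through its nitrogen, and the ring oxygen links C6 to C9, which bears only a hydrogen. In the other molecule C7 is the aldehyde carbon: O8 is double-bonded to it, and the fluoromethyl group sits right next to it. The reaction as drawn is `CC(=O)N[c:6]1o[cH:9][cH:2][cH:5]1.FC[CH:7]=[O:8]>>CC(=O)N[C@@:6]12O[C@@H:9]([CH:2]=[CH:5]1)[C@@H:7](CF)[O:8]2`. As drawn, from left to right, this step is a hetero-Diels-Alder reaction of a diene with a heterodienophile.

Two bonds form: C9-C7 and C6-O8. C7-O8 drops to a single bond. At the transition state the reacting atoms form a ring of six atoms, and the arrangement is endo.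

The forecaster expected the furan to be a reluctant diene, since its ring stabilisation would have to be sacrificed. The forecaster reasoned that the acetamido group and the fluoromethyl group should lower that cost as a pair. It thought two new single bonds would replace a carbon-oxygen pi bond and the delocalisation of the furan. The loss of delocalisation and the cost of the bridged ring should largely offset the gain. The forecaster concluded that the step would run downhill.

The level is ωB97M-V/def2-TZVP//B3LYP-D3(BJ)/def2-SVP in the gas phase, the energies are given in electronic energy and a barrier is counted from the separated molecules, unless something else is named. The calculation gives a 14.1 kcal/mol barrier in electronic energy above the separated molecules at ωB97M-V/def2-TZVP//B3LYP-D3(BJ)/def2-SVP in the gas phase. The blind forecast of 23.0 kcal/mol for the barrier in electronic energy above the separated molecules at ωB97M-V/def2-TZVP//B3LYP-D3(BJ)/def2-SVP in the gas phase was 8.9 kcal/mol too high.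

Now up the ladder of energy kinds. Zero-point energy brings a 16.4 kcal/mol barrier in electronic energy with zero-point energy above the separated molecules at ωB97M-V/def2-TZVP//B3LYP-D3(BJ)/def2-SVP in the gas phase. The next rung is a 15.3 kcal/mol barrier in enthalpy above the separated molecules at ωB97M-V/def2-TZVP//B3LYP-D3(BJ)/def2-SVP in the gas phase. Then comes a 30.6 kcal/mol barrier in free energy (harmonic, 1 atm) above the separated molecules at ωB97M-V/def2-TZVP//B3LYP-D3(BJ)/def2-SVP in the gas phase. Treating the low modes differently gives a 30.6 kcal/mol barrier in free energy (low modes after Grimme, 1 atm) above the separated molecules at ωB97M-V/def2-TZVP//B3LYP-D3(BJ)/def2-SVP in the gas phase.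

The standard state of a free energy for dissolved species is a fixed reference concentration, the molar one, where a gas is referred to a fixed pressure. Switching to it, the harmonic treatment shows a 28.7 kcal/mol barrier in free energy (harmonic, 1 M) above the separated molecules at ωB97M-V/def2-TZVP//B3LYP-D3(BJ)/def2-SVP in the gas phase.

Next, other levels on the same geometries. The barrier in electronic energy above the separated molecules in the gas phase, always with the saddle point and the minima on both sides as optimised at B3LYP-D3(BJ)/def2-SVP, comes to 12.1 kcal/mol at B3LYP-D3(BJ)/def2-SVP, 16.3 kcal/mol at B3LYP-D3(BJ)/def2-TZVP, 11.9 kcal/mol at M06-2X/6-31G(d), 16.0 kcal/mol at M06-2X/def2-TZVP and 14.1 kcal/mol at ωB97M-V/def2-TZVP.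

Continuum solvent comes at the end. The barrier, counted from the separated molecules, rises by 1.1 kcal/mol on the way from the gas phase into the SMD (solvation model based on density) continuum model of acetonitrile, at B3LYP-D3(BJ)/def2-SVP, in electronic energy. Now the other solvent. The barrier, counted from the separated molecules, moves by 0.5 kcal/mol on the way from the gas phase into the SMD (solvation model based on density) continuum model of toluene, at B3LYP-D3(BJ)/def2-SVP, in electronic energy: the two values count as about the same.

Finally, where the step leads. The path shows a reaction energy that comes to 4.1 kcal/mol in electronic energy between the minima at the two ends of the path at ωB97M-V/def2-TZVP//B3LYP-D3(BJ)/def2-SVP in the gas phase. The separated molecules show a reaction energy that comes to -4.2 kcal/mol in electronic energy between the separate, relaxed molecules of the two sides at ωB97M-V/def2-TZVP//B3LYP-D3(BJ)/def2-SVP in the gas phase. The blind forecast of -6.0 kcal/mol for the reaction energy in electronic energy between the separate, relaxed molecules of the two sides at ωB97M-V/def2-TZVP//B3LYP-D3(BJ)/def2-SVP in the gas phase was 1.8 kcal/mol too low, which counts as a hit.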